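Which bonds change between the labelled atoms in `C/C(OC(C)C)=[C:9]1/[CH2:7][C:1](=O)[O:8]1>>CC(OC(C)C)=[C:9]=[O:8].O=[C:1]=[CH2:7]`, and what is each molecule?

Two bonds have to break, C7-C9 and C1-O8, while C7-C1 rises to a double bond and O8-C9 rises to a double bond. As drawn, from left to right, this step is a [2+2] cycloreversion of a 4-alkylidene beta-lactone to two ketenes.

Take the reactant, `C/C(OC(C)C)=[C:9]1/[CH2:7][C:1](=O)[O:8]1`, atom by atom. Its ring has four members: C9, C7, C1 and O8. C7 is a methylene carbon with two hydrogens, and it stands between C9 and C1. C1 is the carbonyl carbon of the lactone, with its exocyclic oxygen, and it is bonded to the ring oxygen O8. C9 carries O8 and C7 and has an exocyclic carbon-carbon double bond. The carbon at the other end of that double bond bears a methyl group and an isopropoxy group. One product, `CC(=[C:9]=[O:8])OC(C)C`, holds C9 as the middle carbon of its ketene, with O8 on one side and the substituted carbon on the other. The second product, `[CH2:7]=[C:1]=O`, is the ketene made of C1, its oxygen and the methylene carbon C7.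

No structure was relaxed in a solvent model: each such model acts on the gas-phase geometries as they are; each barrier stands above the reactant at its lowest located minimum; all barriers rest on electronic energies from B3LYP-D3(BJ)/def2-SVP. This step's barrier stands at 48.0 kcal/mol in the gas phase and at 45.9 kcal/mol in a conductor-like polarizable continuum model of toluene: the change of medium shifts the barrier by -2.1 kcal/mol. Across the 55 steps counted in this class, the median shift of the barrier is -2.5 kcal/mol; eight of ten lie between -3.6 kcal/mol and -1.5 kcal/mol; this step is one of the counted; it lies within that span. When a further step of the class is taken up, to get the barrier in the conductor-like model of toluene, take 2.5 kcal/mol off the one in the gas phase; the margin that goes with the estimate is 1.1 kcal/mol (so far does the span reach from its median); no error of a continuum model is in that margin, only the spread of the shift. Worked through for this step, 48.0 kcal/mol less 2.5 kcal/mol equals 45.5 kcal/mol, and the calculation in the conductor-like model of toluene has 45.9 kcal/mol; the gap, 0.4 kcal/mol, lies inside the margin; without the 2.5 kcal/mol of the rule the gap is 2.1 kcal/mol.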